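What actually changes in this step, bond by bond, and what does its barrier come to in two kinds of calculation?

Start with the groups on the reacting atoms, as drawn: `N[C:9](C[CH2:7]CO)=[O:5]>>N[C@:9]1([OH:5])C[C@H:7]1CO`. C9 is the carbonyl carbon of an amide group: it bears the nitrogen of that group, the doubly bonded O5, and a methylene carbon that links it to C7. C7 is a methylene carbon as well. Its two hydrogens are H7 and one unnamed hydrogen, and its other carbon neighbour is the hydroxymethyl group that ends the chain.

What is called its class here: steps of two public data sets, computed anew, whose bonds form, break and change in order between the same elements and in the same pattern as this one's.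

Now follow the atoms through the step. The reactant `N[C:9](=[O:5])C[CH2:7]CO` is an open chain of four carbons, with the amide group at one end and a hydroxyl group at the other. H7 leaves C7: C7-H7 breaks, and O5-H7 forms as a new bond on the carbonyl oxygen. C9-C7 forms as well, joining two carbons that stand one methylene carbon apart in the chain. C9-O5 drops to a single bond. Neither the amide nitrogen nor the hydroxyl group at the chain end has a bond among those that change. At the saddle point, C9, C7, H7 and O5 form a ring of four atoms.

The product `N[C@:9]1([OH:5])C[C@H:7]1CO` has a new three-membered ring, made of C9, C7 and the methylene carbon that linked them. C9 now bears an amino group and a hydroxyl group, and C7 bears one hydrogen and the hydroxymethyl group. C9 and C7 are both drawn with a defined configuration.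

Geometries from B3LYP-D3(BJ)/def2-SVP; on them electronic energies in the gas phase, barriers from the minimum at the reactant end of the path.

The barrier of this step: 79.8 kcal/mol at B3LYP/def2-SVP; 79.4 kcal/mol at B3LYP-D3(BJ)/def2-SVP; the move, -0.4 kcal/mol.

Among the 95 steps of its class computed alike the median move is -0.5 kcal/mol; between -1.4 kcal/mol and 0.0 kcal/mol lie eight of ten: this step lies inside that span.

The class's median move, -0.5 kcal/mol, is small: what counts on a next step of this class computed alike is the allowance: the barrier at B3LYP/def2-SVP with the median added came within 0.9 kcal/mol of the barrier at B3LYP-D3(BJ)/def2-SVP in eight of ten or more of these steps.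

For this step too the sum came within the allowance: 79.3 kcal/mol, 0.1 kcal/mol from its barrier at B3LYP-D3(BJ)/def2-SVP; taken as it is, the barrier at B3LYP/def2-SVP misses that at B3LYP-D3(BJ)/def2-SVP by 0.4 kcal/mol; this step is one of the 95 steps counted.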